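Two bonds have to be made in `C=C[C:5]#[N+:6][O-:1].C/[CH:4]=[N:7]/c1ccccc1>>C=C[C:5]1=[N:6][O:1][C@@H:4](C)[N:7]1c1ccccc1`: C5-N7 and O1-C4. As drawn, N7-C4 drops to a single bond and C5-N6 drops to a double bond. The new ring of the product holds five atoms, C5, N6, O1, C4 and N7, with the vinyl group on C5, the methyl group on C4 and the phenyl group on N7. As drawn, from left to right, this step is a 1,3-dipolar cycloaddition of a nitrile oxide to an imine. How high does the path climb between the separated molecules and this ring? And how far does that height depend on the kind of energy, on the level of theory and on the medium?

Unless something else is named, an energy here is an electronic energy at ωB97M-V/def2-TZVP on geometries from B3LYP-D3(BJ)/def2-SVP in the gas phase, and a barrier is counted from the separated molecules. On this convention, the calculation gives a barrier in electronic energy above the separated molecules at ωB97M-V/def2-TZVP//B3LYP-D3(BJ)/def2-SVP in the gas phase that comes to 7.9 kcal/mol. The same saddle point carries other numbers as well. Zero-point energy is the vibrational energy that a molecule keeps even in its lowest quantum state. With this term included, the step has a barrier in electronic energy with zero-point energy above the separated molecules at ωB97M-V/def2-TZVP//B3LYP-D3(BJ)/def2-SVP in the gas phase that comes to 8.9 kcal/mol. Enthalpy is the next kind, and here the step has a barrier in enthalpy above the separated molecules at ωB97M-V/def2-TZVP//B3LYP-D3(BJ)/def2-SVP in the gas phase that comes to 8.3 kcal/mol. As a shift, going from electronic energy to enthalpy at B3LYP-D3(BJ)/def2-SVP in the gas phase moves the barrier, counted from the separated molecules, by 0.4 kcal/mol, which counts as about the same. Free energy comes next, and the step then shows a barrier in free energy (harmonic, 1 atm) above the separated molecules at ωB97M-V/def2-TZVP//B3LYP-D3(BJ)/def2-SVP in the gas phase that comes to 22.0 kcal/mol. As a shift, going from electronic energy to free energy (harmonic, 1 atm) at B3LYP-D3(BJ)/def2-SVP in the gas phase raises the barrier, counted from the separated molecules, by 14.1 kcal/mol. A separate treatment of the low modes yields a barrier in free energy (low modes after Grimme, 1 atm) above the separated molecules at ωB97M-V/def2-TZVP//B3LYP-D3(BJ)/def2-SVP in the gas phase that comes to 22.6 kcal/mol. The standard state is a further choice. The harmonic treatment then yields a barrier in free energy (harmonic, 1 M) above the separated molecules at ωB97M-V/def2-TZVP//B3LYP-D3(BJ)/def2-SVP in the gas phase that comes to 20.1 kcal/mol, and the treatment of the low modes yields a barrier in free energy (low modes after Grimme, 1 M) above the separated molecules at ωB97M-V/def2-TZVP//B3LYP-D3(BJ)/def2-SVP in the gas phase that comes to 20.7 kcal/mol. As a shift, going from electronic energy to free energy (harmonic, 1 M) at B3LYP-D3(BJ)/def2-SVP in the gas phase raises the barrier, counted from the separated molecules, by 12.2 kcal/mol. For the low modes, going from electronic energy to free energy (low modes after Grimme, 1 M) at B3LYP-D3(BJ)/def2-SVP in the gas phase raises the barrier, counted from the separated molecules, by 12.8 kcal/mol. For the low modes at the other standard state, going from electronic energy to free energy (low modes after Grimme, 1 atm) at B3LYP-D3(BJ)/def2-SVP in the gas phase raises the barrier, counted from the separated molecules, by 14.7 kcal/mol.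

The method can be exchanged while the structures stay as they are: keeping the structures of the saddle point and of the minima on both sides as B3LYP-D3(BJ)/def2-SVP gave them, the barrier in electronic energy above the separated molecules in the gas phase is 3.9 kcal/mol at B3LYP-D3(BJ)/def2-SVP, 12.1 kcal/mol at B3LYP/6-31G(d), 8.2 kcal/mol at M06-2X/6-311+G(d,p) and 7.9 kcal/mol at ωB97M-V/def2-TZVP. Against the level of the geometries, going from B3LYP-D3(BJ)/def2-SVP to B3LYP/6-31G(d)//B3LYP-D3(BJ)/def2-SVP, in electronic energy in the gas phase, raises the barrier, counted from the separated molecules, by 8.2 kcal/mol. The corresponding comparison for the third method reads as a shift too: going from B3LYP-D3(BJ)/def2-SVP to M06-2X/6-311+G(d,p)//B3LYP-D3(BJ)/def2-SVP, in electronic energy in the gas phase, raises the barrier, counted from the separated molecules, by 4.3 kcal/mol.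

The medium is the last variable to take up. For the first solvent, going from the gas phase to a conductor-like polarizable continuum model of acetonitrile at B3LYP-D3(BJ)/def2-SVP, in electronic energy, raises the barrier, counted from the separated molecules, by 2.4 kcal/mol. With its second model, going from the gas phase to the SMD (solvation model based on density) continuum model of acetonitrile at B3LYP-D3(BJ)/def2-SVP, in electronic energy, raises the barrier, counted from the separated molecules, by 2.5 kcal/mol. For the other solvent, going from the gas phase to a conductor-like polarizable continuum model of toluene at B3LYP-D3(BJ)/def2-SVP, in electronic energy, raises the barrier, counted from the separated molecules, by 1.3 kcal/mol. With its second model, going from the gas phase to the SMD (solvation model based on density) continuum model of toluene at B3LYP-D3(BJ)/def2-SVP, in electronic energy, raises the barrier, counted from the separated molecules, by 2.0 kcal/mol.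

The path ends at the ring. The step has a reaction energy in electronic energy between the minima at the two ends of the path at B3LYP-D3(BJ)/def2-SVP in the gas phase that comes to -28.1 kcal/mol. The step also has a reaction energy in electronic energy between the minima at the two ends of the path at ωB97M-V/def2-TZVP//B3LYP-D3(BJ)/def2-SVP in the gas phase that comes to -36.1 kcal/mol.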